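Two small molecules meet in `[CH:3]#[N+:2][CH2-:7].COC(C[C:5]#[CH:8])OC>>COC(C[C:5]1=[CH:8][CH2:7][N:2]=[CH:3]1)OC`. The nitrile ylide `[CH:3]#[N+:2][CH2-:7]` is a chain of three heavy atoms: C3 carries one hydrogen and is drawn with a triple bond to N2, N2 bears the formal positive charge, and C7 is a methylene end with the formal negative charge. Both ends of this chain carry hydrogen alone. The alkyne `[CH:8]#[C:5]CC(OC)OC` has one hydrogen on C8, and C5 bears the only substituent next to a reacting atom: a methylene group leading to a carbon with two methoxy groups. The oxygen atoms of these methoxy groups are bonded to neither C5 nor C8.

In the drawing, C3 is joined to C5 and C7 to C8, so C3 meets the substituted carbon of the alkyne and C7 the unsubstituted one. Each of the two new bonds joins two carbons. Three atoms of the ylide and two of the alkyne make up a ring of five atoms, one of them nitrogen. C5-C8 is drawn triple in the alkyne and double in the ring, and N2-C3 is drawn triple in the ylide and double in the ring. In the ring, C3 and C8 each keep one hydrogen, C7 keeps two, N2 carries none, and the side chain stays on C5. The formal charges of the ylide are gone from the drawn ring. The step drawn here, read from left to right, is a 1,3-dipolar cycloaddition of a nitrile ylide to an alkyne. The path has a single stage.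

Throughout, unless something else is named, barriers are counted from the complex of the two partners and given in electronic energy, in the gas phase, at B3LYP-D3(BJ)/def2-SVP. For the bonds, charges are IAO charges and bond orders are Wiberg bond orders in the IAO basis. The atoms to watch along the path are the pairs C3 and C5, and C7 and C8. In the calculation, at 3% of the stretch of the path in which the bonds change, the electronic energy at B3LYP-D3(BJ)/def2-SVP in the gas phase is 8.5 kcal/mol above the complex of the two partners, with C3-C5 at 2.73 Å (bond order 0.06), C7-C8 at 2.72 Å (0.06). Where does the transition state lie? The transition state lies at 27% of the stretch of the path in which the bonds change. Returning to C3, C5, C7 and C8, at 27% of the stretch of the path in which the bonds change, the electronic energy at B3LYP-D3(BJ)/def2-SVP in the gas phase is 12.2 kcal/mol above the complex of the two partners, with C3-C5 at 2.46 Å (bond order 0.21), C7-C8 at 2.44 Å (0.22). The point at 27% of that stretch is not the path's end: its energy stands 100.1 kcal/mol above the minimum at the product end of the path. The reaction has a -87.9 kcal/mol reaction energy in electronic energy between the minima at the two ends of the path at B3LYP-D3(BJ)/def2-SVP in the gas phase.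

How high is the barrier? The path has a barrier that comes to 12.2 kcal/mol in electronic energy above the complex of the two partners at B3LYP-D3(BJ)/def2-SVP in the gas phase. Beside it stands a barrier that comes to 13.2 kcal/mol in electronic energy above the complex of the two partners at ωB97M-V/def2-TZVP//B3LYP-D3(BJ)/def2-SVP in the gas phase. Is this transition state early or late? Judged by how far the bond changes have come at the transition state, 20% on average (under 40% early, over 60% late), the transition state is early; the per cent of the stretch says where it lies on the way, which is another measure.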